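In the reaction `C[C:3](C(F)(F)F)=[CH2:5].N#Cc1cccc([C:8](=[O:1])[O:2][OH:7])c1>>C[C@:3]1(C(F)(F)F)[CH2:5][O:7]1.N#Cc1cccc([C:8]([OH:1])=[O:2])c1`, C3 carries a methyl group and a trifluoromethyl group, C5 is a methylene end, and a double bond joins the two. In the peracid, O7 holds H7 and is bonded to O2. O2 is in turn bonded to the carbonyl carbon C8, which is attached to a benzene ring that carries a cyano group.

As drawn, from left to right, this step is an epoxidation of an alkene by a peracid (the Prilezhaev reaction).

Setting the two sides of the drawing against each other gives the changes. C5-O7 forms and C3-O7 forms, and C3, C5 and O7 make up a three-membered ring in the product. C5-C3 drops to a single bond. O7-O2 breaks, O7-H7 breaks and H7-O1 forms. In the acid that remains, O2-C8 rises to a double bond and C8-O1 drops to a single bond.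

The saddle point of this step and the minima on both sides were optimised at B3LYP-D3(BJ)/def2-SVP, and each other level here is a single point on those structures. How high does the saddle point lie at each level? How far apart do the levels place it? What is the energy of the whole step at each level?

Unless something else is named, an energy here is an electronic energy at B3LYP-D3(BJ)/def2-SVP in the gas phase, and a barrier is counted from the separated molecules. For the level of the geometry, the calculation arrives at a barrier of 13.3 kcal/mol at B3LYP-D3(BJ)/def2-SVP in the gas phase, in electronic energy, above the separated molecules. The first single-point level brings a barrier of 27.0 kcal/mol at M06-2X/6-311+G(d,p)//B3LYP-D3(BJ)/def2-SVP in the gas phase, in electronic energy, above the separated molecules. The second single-point level brings a barrier of 28.9 kcal/mol at M06-2X/def2-TZVP//B3LYP-D3(BJ)/def2-SVP in the gas phase, in electronic energy, above the separated molecules.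

Now the whole step, taken in the same order of levels. The level of the geometry assigns it a reaction energy of -49.6 kcal/mol at B3LYP-D3(BJ)/def2-SVP in the gas phase, in electronic energy, between the separate, relaxed molecules of the two sides. The first single-point level assigns it a reaction energy of -55.9 kcal/mol at M06-2X/6-311+G(d,p)//B3LYP-D3(BJ)/def2-SVP in the gas phase, in electronic energy, between the separate, relaxed molecules of the two sides. The second assigns it a reaction energy of -54.5 kcal/mol at M06-2X/def2-TZVP//B3LYP-D3(BJ)/def2-SVP in the gas phase, in electronic energy, between the separate, relaxed molecules of the two sides.

What separates each single-point barrier from the barrier at the level of the geometry? Set against B3LYP-D3(BJ)/def2-SVP, M06-2X/6-311+G(d,p)//B3LYP-D3(BJ)/def2-SVP raises the barrier, counted from the separated molecules, by 13.7 kcal/mol, both in electronic energy in the gas phase. Next in the same order, set against B3LYP-D3(BJ)/def2-SVP, M06-2X/def2-TZVP//B3LYP-D3(BJ)/def2-SVP raises the barrier, counted from the separated molecules, by 15.6 kcal/mol, both in electronic energy in the gas phase. Outside that comparison, ωB97M-V/def2-TZVP, which benchmarks usually find more accurate, gives this step a barrier of 24.3 kcal/mol on the same geometries. ωB97M-V/def2-TZVP also gives this step a reaction energy of -51.2 kcal/mol, though there it is not clearly the better level.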